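`FC(F)(F)[C:1]#[N+:2][O-:4].C/[CH:5]=[N:6]/c1ccc(Cl)cc1>>C[C@@H:5]1[O:4][N:2]=[C:1](C(F)(F)F)[N:6]1c1ccc(Cl)cc1`

`C=C[C:1]#[N+:2][O-:4].C/[CH:5]=[N:6]/c1ccc(Cl)cc1>>C=C[C:1]1=[N:2][O:4][C@H:5](C)[N:6]1c1ccc(Cl)cc1`

The two reactions drawn here belong to one class: read from left to right, each is a 1,3-dipolar cycloaddition of a nitrile oxide to an imine.

The single change between the two structures is the group on C1: a trifluoromethyl group in the trifluoromethyl member, a vinyl group in the vinyl member. In each member the nitrile oxide has C1 triple-bonded to N2 and N2 single-bonded to O4, with a formal positive charge on N2 and a formal negative charge on O4. The partner is the same imine in both members: C5, which bears a methyl group and a hydrogen, is double-bonded to N6, and N6 bears a para-chlorophenyl ring.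

Two bonds form, C1-N6 and O4-C5, and the drawing shows no bond breaking. C1-N2 drops from a triple to a double bond, and N6-C5 drops to a single bond. The changed group sits directly on C1, a reacting atom, the one that takes up the new bond to N6. In the vinyl member, the carbon-carbon double bond of the group stands unchanged in the product.

Each product is a neutral five-membered ring that runs from O4 through N2, C1, N6 and C5 back to O4. The ring carries the changed group on C1, the para-chlorophenyl ring on N6 and the methyl group on C5, which is now a stereocentre.

Every barrier below is an electronic energy in the gas phase; both levels are asked on one set of geometries, optimised at B3LYP-D3(BJ)/def2-SVP; a barrier means, for both members, the height above the separated molecules; at 1.0 kcal/mol or less a gap counts as too close to call.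

At B3LYP-D3(BJ)/def2-SVP one finds a barrier of 2.4 kcal/mol for the trifluoromethyl member and of 3.9 kcal/mol for the vinyl member; the gap is 1.5 kcal/mol, and the lower barrier is the trifluoromethyl member's.

The barriers at B3LYP-D3(BJ)/def2-TZVP are 6.6 kcal/mol for the trifluoromethyl member and 7.5 kcal/mol for the vinyl member; the gap, 0.9 kcal/mol, is too close to call.

The barriers move by +4.2 kcal/mol for the trifluoromethyl member and by +3.6 kcal/mol for the vinyl member between B3LYP-D3(BJ)/def2-SVP and B3LYP-D3(BJ)/def2-TZVP; the gap between the two, counted as the vinyl member's barrier less the trifluoromethyl member's, changes from +1.5 kcal/mol to +0.9 kcal/mol, by 0.6 kcal/mol.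

Among 70 counted pairs that 61 reactions of the class form, barriers move by 3.1 kcal/mol in the median, gaps by 0.6 kcal/mol, each taken without its sign; in eight of ten pairs the gap moves by 1.1 kcal/mol at most; the order that is called at B3LYP-D3(BJ)/def2-SVP, in 59 pairs, stands at B3LYP-D3(BJ)/def2-TZVP in 51, is turned round in none and is too close to call in 8; the count holds this pair too.

Should a further pair of this class come up, carry the gap over from B3LYP-D3(BJ)/def2-SVP to B3LYP-D3(BJ)/def2-TZVP unchanged and allow 1.1 kcal/mol, which covers eight cases of ten; against a gap's 0.6 kcal/mol, a barrier's own median move is 3.1 kcal/mol: twice as much or more; the 1.1 kcal/mol comes from the spread of the gaps' moves and holds nothing of the error of either level.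

Worked on this pair: a move of 0.6 kcal/mol, within the 1.1 kcal/mol that eight of ten keep; the order of the two is called at B3LYP-D3(BJ)/def2-SVP and too close to call at B3LYP-D3(BJ)/def2-TZVP.

How often such an estimate holds was counted on some computed cases of the class; for further cases it may hold less often.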